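I start with what is drawn. The reactant `C[N:3]=[C:4]=[C:5]=[C:6]=[CH:1]C` is an open chain. N3 carries a methyl group. C1 carries a methyl group and one hydrogen. Between them stand C4, C5 and C6, each doubly bonded to both of its neighbours in the chain.

Now the product, `C[N:3]1[C:4]2=[C:5]=[C:6]2[CH:1]1C`. N3 is joined to C1, so one ring closes. C4 is joined to C6, so another ring closes across C5. I write the changes down. C1-N3 forms. C4-C6 forms. N3-C4 drops to a single bond. C1-C6 drops to a single bond. The two methyl groups stay where they were, on N3 and on C1.

At the saddle point the reacting atoms form a ring of four atoms. I take that as given and move on.

What do I want to know? How high is the barrier for this closure? And how much does that number move when the level changes while the geometries stay as optimised?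

The convention comes before any energy: barriers are counted from the minimum at the reactant end of the path; unless something else is named they are given in electronic energy, in the gas phase, at B3LYP-D3(BJ)/def2-SVP.

I begin with the geometry's own level. There the step has a barrier in electronic energy above the minimum at the reactant end of the path at B3LYP-D3(BJ)/def2-SVP in the gas phase that comes to 106.9 kcal/mol. The product end is the next thing to ask about. From minimum to minimum I get a reaction energy in electronic energy between the minima at the two ends of the path at B3LYP-D3(BJ)/def2-SVP in the gas phase that comes to 83.0 kcal/mol.

Next I leave the dispersion term out and keep the basis set. As computed, going from B3LYP-D3(BJ)/def2-SVP to B3LYP/def2-SVP//B3LYP-D3(BJ)/def2-SVP, in electronic energy in the gas phase, raises the barrier, counted from the minimum at the reactant end of the path, by 1.6 kcal/mol. The same single points yield a reaction energy in electronic energy between the minima at the two ends of the path at B3LYP/def2-SVP//B3LYP-D3(BJ)/def2-SVP in the gas phase that comes to 85.4 kcal/mol.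

Now the next name on my list. Here going from B3LYP-D3(BJ)/def2-SVP to M06-2X/def2-TZVP//B3LYP-D3(BJ)/def2-SVP, in electronic energy in the gas phase, lowers the barrier, counted from the minimum at the reactant end of the path, by 11.0 kcal/mol. Between the two ends I note a reaction energy in electronic energy between the minima at the two ends of the path at M06-2X/def2-TZVP//B3LYP-D3(BJ)/def2-SVP in the gas phase that comes to 71.8 kcal/mol.

One name is left. With it, going from B3LYP-D3(BJ)/def2-SVP to ωB97M-V/def2-TZVP//B3LYP-D3(BJ)/def2-SVP, in electronic energy in the gas phase, lowers the barrier, counted from the minimum at the reactant end of the path, by 12.5 kcal/mol. For the two ends this last set of single points has a reaction energy in electronic energy between the minima at the two ends of the path at ωB97M-V/def2-TZVP//B3LYP-D3(BJ)/def2-SVP in the gas phase that comes to 68.9 kcal/mol.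

I want all four barriers in one line, so that I can see them side by side. Collected, the barrier in electronic energy above the minimum at the reactant end of the path in the gas phase, always with the saddle point and the minima on both sides as optimised at B3LYP-D3(BJ)/def2-SVP, comes to 106.9 kcal/mol at B3LYP-D3(BJ)/def2-SVP, 108.5 kcal/mol at B3LYP/def2-SVP, 95.8 kcal/mol at M06-2X/def2-TZVP and 94.4 kcal/mol at ωB97M-V/def2-TZVP.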